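`N[C:1](=O)[O:7]O.N[C:8](O)=[O:4]`

The ring on our board has four atoms, C1, O7, C8 and O4, the reacting atoms at the saddle point. Let us see how they get there. We start from `N[C:1](=O)[O:7]O`, where C1 carries an amino group, a carbonyl oxygen and O7, and O7 carries a hydroxyl group. Its partner is `N[C:8](=[O:4])O`, where C8 carries an amino group, a hydroxyl group and a double bond to O4. Around the ring, O7-C8 forms, C1-O4 forms, C1-O7 breaks, and C8-O4 drops to a single bond. We end at `N[C:1](=O)[O:4][C@:8](N)(O)[O:7]O`, in which C8 holds its amino group, its hydroxyl group, O7 with the hydroxyl group on it, and O4, which links C8 to C1.

The saddle point and the minima on both sides were optimised at B3LYP-D3(BJ)/def2-SVP; every other level is a single point on those geometries. How high does this saddle point stand above the two separated molecules? And how far does that number differ from level to level?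

We need a convention on the board: barriers are counted from the separated molecules; unless something else is named they are given in electronic energy, in the gas phase, at B3LYP-D3(BJ)/def2-SVP. For this saddle point the calculation gives a barrier of 38.7 kcal/mol in electronic energy above the separated molecules at B3LYP-D3(BJ)/def2-SVP in the gas phase. Next in our column we write a barrier of 44.4 kcal/mol in electronic energy above the separated molecules at B3LYP/def2-SVP//B3LYP-D3(BJ)/def2-SVP in the gas phase. Beneath it we enter a barrier of 47.6 kcal/mol in electronic energy above the separated molecules at M06-2X/def2-TZVP//B3LYP-D3(BJ)/def2-SVP in the gas phase.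

How far does each single point lie from the level of the geometries? We take them in the same order. In electronic energy in the gas phase, the change from B3LYP-D3(BJ)/def2-SVP to B3LYP/def2-SVP//B3LYP-D3(BJ)/def2-SVP raises the barrier, counted from the separated molecules, by 5.7 kcal/mol. For the remaining entry in our column, in electronic energy in the gas phase, the change from B3LYP-D3(BJ)/def2-SVP to M06-2X/def2-TZVP//B3LYP-D3(BJ)/def2-SVP raises the barrier, counted from the separated molecules, by 8.9 kcal/mol.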